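Start with the drawing. The reactant `N/[CH:2]=[C:4](/N)[CH:8](O)[C:7](=O)O` carries a carboxylic acid carbon, C7, on C8, which also bears a hydroxyl group. C8 is joined to C4, which has an amino group, and C4 is double-bonded to C2, the end carbon with the second amino group. In the product `N[CH:2]([C:7](=O)O)/[C:4](N)=[CH:8]\O` the acid group has moved along this three-carbon chain. The C8-C7 bond breaks and the C7-C2 bond forms. In the same step C4-C2 drops to a single bond and C8-C4 rises to a double bond, so the double bond moves over by one position as the acid carbon travels the opposite way. The product is an amino acid carbon next to an enol. At the saddle point the four reacting atoms C2, C4, C8 and C7 form a ring of four atoms.

How high is the climb for a carbon group that shifts across such a chain? What do related rearrangements give?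

The members of the class share this much: C7-C2 forms, C8-C7 breaks, and C8-C4 and C4-C2 change their bond order, from one reactant molecule, in the RGD1 data set, computed anew at B3LYP-D3(BJ)/def2-SVP. Nothing else is shared by rule. The numbers of the class are counted over 55 of the reactions of this class from the RGD1 data set that we have computed anew, each with a path of our own that joins its two ends.

For the convention, energies are given in electronic energy at ωB97M-V/def2-TZVP//B3LYP-D3(BJ)/def2-SVP in the gas phase, unless something else is named, and a barrier is counted from the minimum at the reactant end of the path. Counted over that set, the calculations yield a median barrier of the class of 66.0 kcal/mol in electronic energy above the minimum at the reactant end of the path. Near the bottom of the spread stands a 10th-percentile barrier of the class of 47.8 kcal/mol.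

What does the card say for the present molecule when it is kept out of the count? Here the class card's estimate of 66.2 kcal/mol for the barrier in electronic energy above the minimum at the reactant end of the path at ωB97M-V/def2-TZVP//B3LYP-D3(BJ)/def2-SVP in the gas phase, made without this reaction, came out 10.9 kcal/mol too high. How good is this way of estimating across the set? Its record is a mean absolute error of 13.1 kcal/mol for the card's own estimate of the barrier in electronic energy (the median of the other members), each member left out in turn, and for 7% of the members the left-out estimate lies within two kcal/mol of the calculated barrier.

Now the molecule itself. The computed path for the shift of C7 has a 55.3 kcal/mol barrier in electronic energy above the minimum at the reactant end of the path at ωB97M-V/def2-TZVP//B3LYP-D3(BJ)/def2-SVP in the gas phase. Between the two isomers the calculation finds a reaction energy of 1.2 kcal/mol in electronic energy between the minima at the two ends of the path at ωB97M-V/def2-TZVP//B3LYP-D3(BJ)/def2-SVP in the gas phase.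

What does the four-atom ring look like at the top? C7 is held between the carbon it leaves and the carbon it joins, and the question is how long the two contacts are. In the set, the breaking bond shows a median C8-C7 length of 1.94 Å at the transition states of the class and a 10th-percentile C8-C7 length of 1.76 Å. The forming bond shows a 10th-percentile C7-C2 length of 1.73 Å. For the new bond of this molecule, the class card's estimate of 1.98 Å for C7-C2 at the transition state, made without this reaction, came out 0.25 Å too long. For the old one, the class card's estimate of 1.96 Å for C8-C7 at the transition state, made without this reaction, came out 0.24 Å too long. The optimised saddle point itself has 1.73 Å for C7-C2 and 1.72 Å for C8-C7 at the transition state.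

Which of the two bonds has come further by then? For this, by bond order is meant the Wiberg bond order in the IAO basis, at B3LYP-D3(BJ)/def2-SVP. On that count, C7-C2 is further along than C8-C7 at the transition state, and the transition state is central.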